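In `C/[N:2]=[N+:5](\C)[N-:3]C(=O)C(F)(F)F`, N2 and N5 each carry a methyl group, N5 bears the formal positive charge, and N3 bears the formal negative charge and the trifluoroacetyl group. In the alkene `COC(=O)O[CH:1]=[CH2:4]`, C1 carries the methoxycarbonyloxy group through oxygen, and C4 is a bare methylene end. The step as drawn is `C/[N:2]=[N+:5](\C)[N-:3]C(=O)C(F)(F)F.COC(=O)O[CH:1]=[CH2:4]>>COC(=O)O[C@@H:1]1[N:2](C)[N:5](C)[N:3](C(=O)C(F)(F)F)[CH2:4]1`. As drawn, from left to right, this step is a 1,3-dipolar cycloaddition of an azimine to an alkene. Two bonds form, N2-C1 and N3-C4, and N2-N5 and C1-C4 each drop to a single bond. The product `COC(=O)O[C@H]1CN(C(=O)C(F)(F)F)N(C)N1C` holds a saturated five-membered ring of three consecutive nitrogens and two carbons.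

From these structures the forecaster reasoned that the acylated dipole should be poor in electrons and the alkene rich in them. The occupied orbital of the alkene should then feed the vacant orbital of the dipole. The forecaster argued that the trifluoroacetyl group would spread out the charge of N3 and that this charge would have to be surrendered on the way to the transition state. Bending a stiff dipole into the reacting geometry should also cost energy. For the overall step, the forecaster reasoned that two new carbon-nitrogen sigma bonds in place of one carbon-carbon pi bond would release energy. It expected the lost delocalization of the dipole and the repelling lone pairs of adjacent ring nitrogens to temper that release.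

In what follows, energies are given in electronic energy at ωB97M-V/def2-TZVP//B3LYP-D3(BJ)/def2-SVP in the gas phase, unless something else is named, and a barrier is counted from the separated molecules. The path computed for this step runs through the endo saddle point. The calculation arrives at a barrier of 16.9 kcal/mol in electronic energy above the separated molecules at ωB97M-V/def2-TZVP//B3LYP-D3(BJ)/def2-SVP in the gas phase. The blind forecast of 17.0 kcal/mol for the barrier in electronic energy above the separated molecules at ωB97M-V/def2-TZVP//B3LYP-D3(BJ)/def2-SVP in the gas phase came out 0.1 kcal/mol too high, which counts as a hit.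

The same saddle point carries other numbers under other methods. On the geometries optimised at B3LYP-D3(BJ)/def2-SVP, the saddle point's and those of the minima on both sides, the barrier in electronic energy above the separated molecules in the gas phase comes to 5.9 kcal/mol at B3LYP-D3(BJ)/def2-SVP, 10.1 kcal/mol at M06-2X/6-31G(d), 17.6 kcal/mol at M06-2X/def2-TZVP, 14.7 kcal/mol at ωB97X-D/6-311+G(d,p) and 16.9 kcal/mol at ωB97M-V/def2-TZVP. Each of these figures can also be read as a shift from the method of the geometry. Set against B3LYP-D3(BJ)/def2-SVP, M06-2X/6-31G(d)//B3LYP-D3(BJ)/def2-SVP raises the barrier, counted from the separated molecules, by 4.2 kcal/mol, both in electronic energy in the gas phase. In the same way, set against B3LYP-D3(BJ)/def2-SVP, M06-2X/def2-TZVP//B3LYP-D3(BJ)/def2-SVP raises the barrier, counted from the separated molecules, by 11.6 kcal/mol, both in electronic energy in the gas phase. Likewise, set against B3LYP-D3(BJ)/def2-SVP, ωB97X-D/6-311+G(d,p)//B3LYP-D3(BJ)/def2-SVP raises the barrier, counted from the separated molecules, by 8.7 kcal/mol, both in electronic energy in the gas phase.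

The step leads on to the ring. The path ends with a reaction energy in electronic energy between the minima at the two ends of the path at ωB97M-V/def2-TZVP//B3LYP-D3(BJ)/def2-SVP in the gas phase that comes to -35.0 kcal/mol. The calculation also has a reaction energy in electronic energy between the minima at the two ends of the path at B3LYP-D3(BJ)/def2-SVP in the gas phase that comes to -32.1 kcal/mol. Beside these stands a reaction energy in electronic energy between the separate, relaxed molecules of the two sides at ωB97M-V/def2-TZVP//B3LYP-D3(BJ)/def2-SVP in the gas phase that comes to -53.5 kcal/mol. The blind forecast of -28.0 kcal/mol for the reaction energy in electronic energy between the separate, relaxed molecules of the two sides at ωB97M-V/def2-TZVP//B3LYP-D3(BJ)/def2-SVP in the gas phase came out 25.5 kcal/mol too high.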